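Which bonds change in `C[C:6](C)=[CH:9][CH2:8][S@:3](C)=[O:5]>>C[C:6](C)([CH:9]=[CH2:8])[O:5][S:3]C`, and what barrier does the calculation find for that change?

Start with the two bonds that have to be made and broken: C6-O5 forms and C8-S3 breaks. The step drawn here, read from left to right, is a [2,3]-sigmatropic rearrangement of an allylic sulfoxide or selenoxide (the Mislow-Evans type).

The reactant is a sulfoxide, and S3 carries three groups: a methyl group, the oxygen O5 and the methylene carbon C8. S3 is drawn with a defined configuration. O5 is bonded to S3 alone, through a drawn double bond. From C8, which bears two hydrogens, the chain runs to C9, which bears one hydrogen, and on to C6, joined to C9 by the carbon-carbon double bond. C6 carries two methyl groups and no hydrogen. C6 and O5 stand at the two ends of the chain C6, C9, C8, S3, O5, and the new bond C6-O5 joins those ends. At the saddle point these reacting atoms form a ring of five atoms.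

Three further bonds change their order. C9-C8 rises to a double bond, C6-C9 drops to a single bond, and S3-O5 drops to a single bond. The product is a sulfenate ester, new in three places: C6, with its two methyl groups, now bears O5 and a vinyl group whose terminal methylene is C8; O5 links C6 to S3; and S3 keeps its methyl group and has lost C8.

On geometries from B3LYP-D3(BJ)/def2-SVP throughout: electronic energies in the gas phase, with barriers from the reactant at its lowest located minimum. 11.6 kcal/mol at B3LYP-D3(BJ)/def2-SVP, 18.3 kcal/mol at B3LYP-D3(BJ)/def2-TZVP: this step's barrier moves by +6.7 kcal/mol between the two. The 63 steps of its class computed alike show +5.6 kcal/mol in the median for that change, eight of ten between +2.4 kcal/mol and +6.9 kcal/mol: this step lies inside that span. For a next step of this class computed alike: add the class's median to the barrier at B3LYP-D3(BJ)/def2-SVP and allow for 3.2 kcal/mol: in eight of ten or more of these steps the sum lay that near the barrier at B3LYP-D3(BJ)/def2-TZVP. For this step the sum is 17.2 kcal/mol and the barrier at B3LYP-D3(BJ)/def2-TZVP 18.3 kcal/mol: 1.1 kcal/mol apart, within the allowance; without the median added the miss is 6.7 kcal/mol; this step is itself among the 63 steps counted.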